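`O(c1c(c(OC)c[c:1]([NH:4][C:7](/[C:5]([C:8]#N)=C/c2c(cccc2)C(F)(F)F)=[O:3])[cH:6]1)OC)C`

The part that moves is C7-N4, the bond joining the carbonyl carbon to the nitrogen in this molecule: `O(c1c(c(OC)c[c:1]([NH:4][C:7](/[C:5]([C:8]#N)=C/c2c(cccc2)C(F)(F)F)=[O:3])[cH:6]1)OC)C`. You asked what turns here and what that turn costs. No bond forms or breaks: this is a rotation about the carbon-nitrogen bond of an N-aryl amide. N4 carries H4 and the ring atom C1, in a benzene ring with three methoxy groups, while C7 carries O3 and C5, and C5 bears the nitrile carbon C8 and an alkene leading to a second benzene ring with a trifluoromethyl group. The origin of both energies and geometries is OrbMol v2, a neural network potential.

The forecaster began from the amide link, judging that C7-N4 held partial double-bond character and that turning it would break that overlap. It reasoned that the nitrogen lone pair was already shared with the trimethoxyphenyl ring, which would ease the turn, although the electron-rich ring was only a moderate competitor. On the acyl side it saw the cyano-bearing alkene making C7 electron-poor and more demanding of the nitrogen, which pushed the barrier back up to a little under that of a simple alkyl amide. It took the start as the usual arrangement, with C1 beside O3, the ring lying in the amide plane and H4 enjoying a weak contact with the cyano group or the alkene. The end, it thought, put the ring beside the crowded C5, forcing it out of plane, costing conjugation and removing the contact between O3 and the hydrogen on C6, and that placed the end above the start. At the transition state it pictured the nitrogen pyramidalising as the resonance was lost, leaving C7-N4 stretched almost to a single bond.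

Values are gas-phase electronic energy, counted from the starting minimum. The path crosses a saddle point 16.1 kcal/mol above the start. The path was followed from a single starting conformer. Counted from the start, the final form is 1.0 kcal/mol higher. The same profile gives a barrier of 15.1 kcal/mol for the way back. The potential was built to copy ωB97M-V/def2-TZVPD. The guess of 16.5 kcal/mol for the barrier lay 0.4 kcal/mol too high. On the end minus the start the forecaster named 4.0 kcal/mol, which is 3.0 kcal/mol too high.

Now follow the atoms around the bond. The side of O3 is held by C1 before the turn and by H4 after the turn. The torsion O3-C7-N4-H4 goes from about 180° before the turn to 69° in the transition structure and to about 5° after the turn. Before the turn the torsion O3-C7-N4-C1 is about 0°, at the transition state -61°, after the turn about -160°. At the saddle point both groups on N4 lean toward O3, one on each face of the carbonyl plane. C7-N4 is 1.43 Å at the saddle, against 1.36 Å before the turn and 1.36 Å after the turn. On the axis at the saddle point the forecaster named 1.44 Å, which is 0.01 Å too long. At the saddle point the total of the bond angles around N4 comes to about 340°; it is 360° before the turn and 358° after the turn. Only one of the two paths over the top was calculated. The group joined through C1-N4 turns as well: before the turn the twist about C1-N4 (zero when flat) is about 85°, at the saddle point about 35°, after the turn about 50°. The forecaster's guess that this ring would start in the amide plane and be forced out of it by the turn did not hold for this starting conformer. A turn about C7-C5 comes with the motion: the tilt about C7-C5, counted from flat, reads about 5° at the saddle point, against about 0° before the turn and about 35° after the turn.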